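Both paths start from the same two molecules, and that much can be checked on the drawings alone. One partner is `FC(F)(F)[C:5]#[N+:6][N-:3]c1ccccc1`. In it C5 carries the trifluoromethyl group and is triple-bonded to N6, N6 bears a formal positive charge, and N3 bears a formal negative charge and the phenyl group. The other partner is `Cl[C:9]#[CH:4]`, with a triple bond between C9 and C4, chlorine on C9 and hydrogen on C4. Whichever way the partners meet, C5 and N3 each take a new bond to a carbon of that triple bond. On either path two bonds form and a five-membered ring closes, with N6 standing between C5 and N3.

What do the drawings leave open? Only the orientation: which carbon of the triple bond goes to which end of the chain. On the substituted carbon at carbon path, `FC(F)(F)[C:5]#[N+:6][N-:3]c1ccccc1.Cl[C:9]#[CH:4]>>FC(F)(F)[c:5]1[n:6][n:3](-c2ccccc2)[cH:4][c:9]1Cl`, C5-C9 and N3-C4 form, and the chlorine stands on the ring carbon joined to C5. On the substituted carbon at nitrogen path, `FC(F)(F)[C:5]#[N+:6][N-:3]c1ccccc1.Cl[C:9]#[CH:4]>>FC(F)(F)[c:5]1[n:6][n:3](-c2ccccc2)[c:9](Cl)[cH:4]1`, C5-C4 and N3-C9 form, and the chlorine stands on the ring carbon joined to N3.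

A sceptic needs three things before saying anything further. What does each transition state look like? How high is each barrier? And what, if anything, sets the two transition states apart?

Take the substituted carbon at carbon path. At its transition state the reacting atoms form a ring of five atoms, and the optimised structure has C5-C9 at 2.31 Å and N3-C4 at 2.49 Å at the transition state of the substituted carbon at carbon path. Distances alone leave the bonding open, and a second measure is needed. The bond orders are of Wiberg's kind, in the IAO basis, at B3LYP-D3(BJ)/def2-SVP. On that measure, C5-C9 has covered 18% of the way to its product bond order at the transition state of the substituted carbon at carbon path, and N3-C4 has covered 13% of the way to its product bond order.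

The same questions go to the substituted carbon at nitrogen path, where the reacting atoms again form a ring of five atoms at the transition state. Here the calculation finds C5-C4 at 2.31 Å and N3-C9 at 2.59 Å at the transition state of the substituted carbon at nitrogen path. In bond order, C5-C4 has covered 16% of the way to its product bond order, and N3-C9 has covered 11% of the way to its product bond order.

Distances and bond orders describe a shape. A height is a separate question, and it needs a stated convention. Unless something else is named, an energy here is an electronic energy at ωB97M-V/def2-TZVP on geometries from B3LYP-D3(BJ)/def2-SVP in the gas phase and a barrier is counted from the separated molecules. Both paths therefore share one zero, the two starting molecules apart from each other. What does each path come to on that count? From the substituted carbon at nitrogen path to the substituted carbon at carbon path the barrier in electronic energy above the separated molecules at ωB97M-V/def2-TZVP//B3LYP-D3(BJ)/def2-SVP in the gas phase goes up by 1.6 kcal/mol, from 8.3 kcal/mol to 9.9 kcal/mol. With both barriers in place, the substituted carbon at nitrogen path is favoured over the substituted carbon at carbon path, of the paths computed.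

What can be said about the difference? Start with the two products: do they part in reaction energy? The reaction energy in electronic energy between the separate, relaxed molecules of the two sides at ωB97M-V/def2-TZVP//B3LYP-D3(BJ)/def2-SVP in the gas phase on the substituted carbon at nitrogen path, -118.2 kcal/mol, and that on the substituted carbon at carbon path, -118.2 kcal/mol, are about the same. Next, where on the path do the two saddle points stand? The transition state is early in both paths. And how do the two new bonds of the substituted carbon at carbon path stand against each other? C5-C9 and N3-C4 are about equally far along at the transition state of the substituted carbon at carbon path.

One check remains for anyone wary of a single set of numbers: how do the two barriers look at the level of the geometries themselves? The barrier in electronic energy above the separated molecules at B3LYP-D3(BJ)/def2-SVP in the gas phase on the substituted carbon at nitrogen path, 3.5 kcal/mol, is lower than that on the substituted carbon at carbon path, 5.9 kcal/mol.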